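Chlorine and hydrogen flank the axis on the benzene side of both molecules, and the partner ring brings two further neighbours. In case A, `c1c(Cl)c[c:6]([c:3]([cH:4]1)-[c:5]1[n:2]c(s[c:7]1[CH2:1]C)NC(c1c(nns1)C)=O)Cl`, a dichlorophenyl ring is bonded through C3 to C5 of a thiazole, and the ring carbon between sulfur and N2 carries an amide leading to a methyl-substituted thiadiazole. In case B, `O=[C:13]1NCc2[c:11]1[c:10](-[c:9]1[c:14](Cl)cc(Cl)c[cH:15]1)[c:12](CN)c(n2)C`, a dichlorophenyl ring is bonded through C9 to C10 of a pyridine, and that pyridine is fused to a lactam whose carbonyl carbon, C13, is bonded to C11. Each shows the passage of two joined aromatic rings through a common plane.

The moving parts, C5-C3 and C10-C9, are alike on the benzene side: each benzene ring holds its second chlorine across the ring from the axis. In each motion that ring turns about the axis, no bond forms or breaks, and start and end are drawn alike. The moving parts differ on the other side, where case A presents a thiazole and case B a pyridine with a fused lactam. Both geometries and energies were produced by the neural network potential OrbMol v2.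

Take case A first. Next to the axis of case A, C7 bears a methylene carbon, N2 is bare, C6 bears a chlorine and C4 bears a hydrogen. The methylene carbon there ends in a methyl group, sulfur is bonded to C7, and N2 is bonded to C5. Going through the plane brings C7 of case A past C4 and N2 past C6. Before the turn the angle between the two ring planes of case A is about 75°, at the saddle point 0°, after the turn about 65°. Where C7 of case A passes C4, the nearest approach is H1···H4 at 1.87 Å.

Turn now to case B. Next to the axis of case B, C14 bears a chlorine, C15 bears a hydrogen, C11 belongs to a fused ring and C12 bears a methylene carbon. Its methylene carbon carries an amino group, a methyl group sits on the pyridine beside the ring nitrogen, and that nitrogen lies across the ring from C10. At the saddle point C11 of case B faces C15 and C12 faces C14. At the saddle point the angle between the two ring planes of case B comes to 4°; it is about 90° before the turn and about 80° after the turn. Where C11 of case B passes C15, C13···H15 closes to 2.17 Å in the transition structure.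

The energies come last, and they are read on a common scale. Barriers start from the starting form, in gas-phase electronic energy. The paths cross a saddle point 8.8 kcal/mol above the start for case A and a saddle point 35.9 kcal/mol above the start for case B. One starting conformer of each molecule was followed. The end of case A lies at 0.1 kcal/mol against the start, which counts as level. The end minus the start of case B comes to 0.5 kcal/mol, and the two count as level. One way over the top was found for each molecule, and more may exist. The origin of these energies deserves a line of its own. The potential was built to copy ωB97M-V/def2-TZVPD. The comparison must keep the whole of each structure in view: the thiadiazole amide of case A lies away from the turning bond, while the lactam and aminomethyl group of case B flank it. These molecules differ in more than the groups beside the axis. With that stated, the comparison reads directly. Case A passes over a barrier 27.1 kcal/mol lower than that of case B.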